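`C[C:8](O)=[O:4].N[C:5](N)=[NH:2]`

Four atoms carry every change in this step: C8, O4, C5 and N2, and at the saddle point they form a ring of four atoms. What has to be known before any energy is asked for? Only what the drawings show. The two starting molecules are `C[C:8](O)=[O:4]` and `N[C:5](N)=[NH:2]`. In the acid, C8 bears a methyl group, a hydroxyl group and the doubly bonded O4. In its partner, C5 bears two amino groups and the doubly bonded N2. The product is `C[C@:8]1(O)[O:4][C:5](N)(N)[NH:2]1`. To get there, C8-N2 forms and O4-C5 forms. C8-O4 drops to a single bond, and C5-N2 drops to a single bond. Two new bonds and two former double bonds, then, all within the four labelled atoms.

How high is the saddle point, and counted from where? A barrier means nothing until its conventions are fixed. For what comes next, the level is B3LYP-D3(BJ)/def2-SVP in the gas phase and the energies are given in electronic energy, unless something else is named; a barrier is counted from the separated molecules. On its own geometries the calculation gives a barrier of 28.0 kcal/mol in electronic energy above the separated molecules at B3LYP-D3(BJ)/def2-SVP in the gas phase.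

How far does that number depend on the level that produced it? The way to find out is to keep the saddle point and the minima as they were optimised and to evaluate their energies again with other functionals. Begin with the same functional and the same basis set, minus the correction term in its name. The calculation then gives a barrier of 33.5 kcal/mol in electronic energy above the separated molecules at B3LYP/def2-SVP//B3LYP-D3(BJ)/def2-SVP in the gas phase. Set against the starting value, going from B3LYP-D3(BJ)/def2-SVP to B3LYP/def2-SVP//B3LYP-D3(BJ)/def2-SVP, in electronic energy in the gas phase, raises the barrier, counted from the separated molecules, by 5.5 kcal/mol.

What does a different functional with a different basis set make of the same structures? Here the calculation gives a barrier of 32.3 kcal/mol in electronic energy above the separated molecules at M06-2X/def2-TZVP//B3LYP-D3(BJ)/def2-SVP in the gas phase. As for the difference, going from B3LYP-D3(BJ)/def2-SVP to M06-2X/def2-TZVP//B3LYP-D3(BJ)/def2-SVP, in electronic energy in the gas phase, raises the barrier, counted from the separated molecules, by 4.2 kcal/mol.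

One functional remains, with the basis set just used. For it the calculation gives a barrier of 30.3 kcal/mol in electronic energy above the separated molecules at ωB97M-V/def2-TZVP//B3LYP-D3(BJ)/def2-SVP in the gas phase. Which way does this one move the barrier, and by how much? By the calculation, going from B3LYP-D3(BJ)/def2-SVP to ωB97M-V/def2-TZVP//B3LYP-D3(BJ)/def2-SVP, in electronic energy in the gas phase, raises the barrier, counted from the separated molecules, by 2.3 kcal/mol.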